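`C1CC1[C:5]([CH:3]=[CH2:9])=[O:2].C1C[CH:8]=[CH:6]1`

I start with the ring. Six atoms take part: O2, C5, C3 and C9 from the enone, C6 and C8 from the alkene. The enone is `C1CC1[C:5]([CH:3]=[CH2:9])=[O:2]`. It carries a cyclopropyl group on C5. The alkene is `C1C[CH:8]=[CH:6]1`, a four-membered ring. The product is `C1CC1[C:5]1=[CH:3][CH2:9][C@H:6]2CC[C@H:8]2[O:2]1`. The reacting atoms form a ring of six atoms at the transition state, and its shape is endo.

Now I read the bond changes off the drawings. C9-C6 forms. O2-C8 forms. That closes a new six-membered ring, joined to the cyclobutane along the bond between C6 and C8. Inside the enone, C9-C3 drops to a single bond and C5-O2 drops to a single bond. C3-C5 rises to a double bond. In the alkene, C6-C8 drops to a single bond. Six changes, all within one cycle.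

What is open? Three things. Where on the path does the transition state lie? How high is the barrier? Do the carbon-carbon bond and the carbon-oxygen bond close at one pace, or does one of them run in front of the other?

I fix the conventions and then walk. For what follows, charges are IAO charges and bond orders are Wiberg bond orders in the IAO basis. For the energies, the level is B3LYP-D3(BJ)/def2-SVP in the gas phase and the energies are given in electronic energy, unless something else is named; a barrier is counted from the complex of the two partners.

I go in from the reactant end and ask for the saddle point. In the calculation, the transition state lies at 42% of the stretch of the path in which the bonds change. I note the height there. The computed climb is a barrier of 18.5 kcal/mol in electronic energy above the complex of the two partners at B3LYP-D3(BJ)/def2-SVP in the gas phase. The second level, on the same geometry, has a barrier of 23.3 kcal/mol in electronic energy above the complex of the two partners at ωB97M-V/def2-TZVP//B3LYP-D3(BJ)/def2-SVP in the gas phase.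

Next I step past the saddle point and look at the two closing contacts side by side. What are the two distances, and what are the two bond orders? The computed path shows that at 51% of the stretch of the path in which the bonds change the electronic energy at B3LYP-D3(BJ)/def2-SVP in the gas phase is 16.6 kcal/mol above the complex of the two partners, with C9-C6 at 1.85 Å (bond order 0.66), O2-C8 at 2.20 Å (0.35).

That leaves the question of sequence. I want it stated for the whole path. By the computed bond orders, along the path O2-C8 lags behind C9-C6.

Now I go to the product end. The thing to look at is again the pair of new bonds, carbon to carbon and oxygen to carbon, and the energy beside them. What is left to do for each of them there? On the computed path, at 98% of the stretch of the path in which the bonds change the electronic energy at B3LYP-D3(BJ)/def2-SVP in the gas phase is 18.3 kcal/mol below the complex of the two partners, with C9-C6 at 1.55 Å (bond order 0.98), O2-C8 at 1.60 Å (0.85).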